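The step under discussion is drawn here: `[Ni:6]([Br:4])([CH2:5][CH2:1]c1ccc(N2CCC(CC2)c2cc(ccc2)C(F)(F)F)nn1)<-[C:2]1N(C(=C(N1C)C)C)C>>[NiH:6]<-1(<-[C:2]2N(C(=C(N2C)C)C)C)(<-[CH2:5]=[CH:1]1c1nnc(cc1)N1CCC(CC1)c1cccc(C(F)(F)F)c1)[Br:4]`. Read from the far end, a trifluoromethyl group is bonded to a phenyl ring, and that ring is bonded to a carbon of a piperidine ring. The piperidine nitrogen is bonded to a pyridazine ring, whose nitrogens are neighbours, and the same ring carries C1 at its other flank. C1 bears H1 and is bonded to C5, and C5 is the carbon bonded to Ni6, where the walk along the chain comes to its end. The drawing shows a beta-hydride elimination at nickel. At the start Ni6 holds a tetramethyl imidazolylidene carbene and bromide. A neural network potential named OrbMol v2 provided both energies and geometries. As the drawing has it, Ni6-H1 forms while C1-H1 breaks; C1 joins Ni6 as part of the bound alkene. The drawing omits it, but at the start H1 and C1 are already held by Ni6, an agostic contact.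

The forecaster saw the structures, the type of step, the method and a remark on the start, but no number. The forecaster took the start as already far along the way, with the metal having partly drawn in the C1-H1 bond, and saw little reorganisation left beyond moving H1 onto nickel while C5 and C1 became a side-on alkene, which pointed to a low barrier for a neutral nickel centre. The forecaster judged that bromide, a weak pi donor, left the metal fairly electrophilic, and that this helped, yet reasoned that the hydride had to settle into a crowded arrangement, which argued against an almost barrierless step. The strongly donating carbene was judged to weaken and stretch Ni6-C5, which favoured the turn to the alkene, and the alkene then took a fairly comfortable site for a pi acceptor. The electron-poor pyridazine ring on C1 was thought to stabilise the developing alkene by conjugation and to make it a better acceptor of back-donation from nickel, so that it held well to the metal. The forecaster judged that the piperidine and trifluoromethylphenyl parts played little role, apart from some donation through the ring. Breaking C1-H1 was reckoned to cost slightly more than the new nickel-hydride bond and the alkene hold returned, which made the end mildly uphill. The saddle point was therefore placed late and near the end in energy, with the bond from H1 to Ni6 almost at its final length.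

The calculation opens with the bonds around the metal. C1-H1 is 1.19 Å at the start, and Ni6-C1 is 2.12 Å at the start. Ni6-H1 is 1.65 Å at the start, 1.45 Å at the saddle and 1.45 Å at the end. For Ni6-H1 at the saddle the forecast was 1.50 Å, 0.05 Å too long. The saddle-point length of C1-H1 is left out, as the method fixes it less well. The chain and the other ligands come next. Ni6-C5 is 1.88 Å at the start and 2.00 Å at the transition state, and C5-C1 goes from 1.49 Å at the start to 1.39 Å at the saddle point and to 1.36 Å at the end. At the start Ni6-C2 is 1.95 Å, at the transition state 1.89 Å, at the end 1.86 Å. At the saddle point Ni6-Br4 comes to 2.37 Å; it is 2.30 Å at the start and 2.39 Å at the end. On Ni6, C5 lies opposite C2 at the start and the former H1 opposite Br4 at the end, and no rearranged form was calculated.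

The energies complete the account. OrbMol v2 approximates ωB97M-V/def2-TZVPD, and a small network trained at that level on like steps corrected the electronic energies. All three points were computed with paired spins, as a singlet. Gas-phase electronic energy is meant, counted from the starting form. The computation shows a climb of 4.8 kcal/mol to the saddle point. A single initial conformer lies behind the barrier. The step ends 3.7 kcal/mol above its start. Set beside the forecast, the energies read as follows. For the barrier the guess stood at 5.5 kcal/mol, 0.7 kcal/mol too high, and for end minus start the guess was 3.0 kcal/mol, 0.7 kcal/mol too low. In one direction, forward or back, the barrier is near the method's error. Zero-point energy is not part of the electronic energies, and a hydrogen moves in this step, and with zero-point energy the reverse barrier lies under one kcal/mol. Only this step of the cycle was calculated.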